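In `C/[CH:6]=[CH:2]/[CH:7]=[CH:3]\[C:1](C(F)F)=[C:4]=O>>C[C@@H:6]1[CH:2]=[CH:7][CH:3]=[C:1](C(F)F)[C:4]1=O`, C6 at one end of the conjugated chain carries a methyl group and one hydrogen, while C4 at the other end carries the oxygen and is doubly bonded to C1, which bears the difluoromethyl group. The step drawn here, read from left to right, is a six-electron ring closure of a dienylketene to a cyclohexa-2,4-dienone. The left-hand molecule is an open-chain ketene, in which double bonds between C6 and C2 and between C7 and C3 alternate with single bonds along the chain, and C2 and C1 stand cis across the double bond between C7 and C3. The right-hand molecule is a cyclic ketone with a ring of six carbon atoms, C4, C6, C2, C7, C3 and C1. The one new bond is C4-C6, and no bond is lost outright. C2-C6, C3-C7 and C4-C1 each drop to a single bond, whereas C7-C2 and C1-C3 each rise to a double bond. In the product, C6 is a ring carbon with a defined configuration as drawn, bonded to C4, C2, the methyl group and one hydrogen. The difluoromethyl group stands on the ring at C1, directly beside the carbonyl carbon C4. One set of geometries, optimised at B3LYP-D3(BJ)/def2-SVP, serves both levels; all energies are electronic energies in the gas phase; each reaction energy is taken between the reactant and the product, each at its lowest located minimum. For this step the calculation gives a reaction energy of -26.0 kcal/mol at M06-2X/def2-TZVP and of -28.3 kcal/mol at ωB97M-V/def2-TZVP: the reaction energy shifts by -2.3 kcal/mol. Within the class, over 127 counted steps, shifts run from -3.1 kcal/mol to -1.8 kcal/mol in eight cases of ten, with a median of -2.3 kcal/mol; this step, one of those counted, lies inside that span. With a further step of this class in hand, its reaction energy at M06-2X/def2-TZVP less 2.3 kcal/mol stands for the one at ωB97M-V/def2-TZVP, usually to within 0.8 kcal/mol, as far as that span reaches from the median; it is the shift's spread that the margin measures: how near either level comes to the true value is another matter. On this step -26.0 kcal/mol less 2.3 kcal/mol gives -28.3 kcal/mol, which is the value computed at ωB97M-V/def2-TZVP to the tenth.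

How often such an estimate holds was counted on some computed cases of the class; for further cases it may hold less often.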